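`C[CH:1]=[C:3]=O.O=[N+]([O-])c1cccc([CH:2]=[O:8])c1>>C[C@H:1]1[C:3](=O)[O:8][C@@H:2]1c1cccc([N+](=O)[O-])c1`

`O=[C:3]=[CH:1]F.O=[N+]([O-])c1cccc([CH:2]=[O:8])c1>>O=[N+]([O-])c1cccc([C@@H:2]2[C@@H:1](F)[C:3](=O)[O:8]2)c1`

The two reactions drawn here belong to one class: read from left to right, each is a [2+2] cycloaddition of a ketene with a carbonyl compound to a beta-lactone.

The single change between the two structures is the group on C1 of the ketene: the methyl member carries a methyl group there, the fluoro member a fluorine atom. Everything else in the two drawings is shared. In each ketene, C1 also bears one hydrogen and is double-bonded to C3, the central carbon, which is double-bonded in turn to its own oxygen. The partner in each reaction is the same aromatic aldehyde: a benzene ring with a nitro group at the meta position to the aldehyde carbon C2, which is double-bonded to O8 and bears one hydrogen.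

In each reaction, C1-C2 forms and C3-O8 forms. C1-C3 drops to a single bond, and C2-O8 drops to a single bond. No atom leaves either molecule. The changed group sits directly on a reacting atom: C1 is one end of the new C1-C2 bond.

Each product is a beta-lactone with a four-membered ring. Its ring runs C1, C3, O8, C2 and back to C1. C3 keeps its oxygen as the lactone carbonyl, and C2 carries the nitrophenyl ring and its hydrogen. C1 keeps its hydrogen and carries the methyl group in the methyl member and the fluorine atom in the fluoro member.

One set of geometries, from B3LYP-D3(BJ)/def2-SVP, serves both levels; a gap is called only where it is larger than 1.0 kcal/mol; the numbers compared are electronic energies in the gas phase; for either member a barrier is the height above the separated molecules. The methyl member's barrier stands at 23.3 kcal/mol and the fluoro member's at 12.3 kcal/mol at M06-2X/def2-TZVP, a gap of 11.0 kcal/mol with the fluoro member as the lower. At ωB97M-V/def2-TZVP the calculation gives 23.0 kcal/mol for the methyl member and 11.8 kcal/mol for the fluoro member; between the two lies a gap of 11.2 kcal/mol, the fluoro member being the lower. The methyl member's barrier moves by -0.3 kcal/mol from M06-2X/def2-TZVP to ωB97M-V/def2-TZVP, the fluoro member's by -0.5 kcal/mol; the fluoro member's barrier less the methyl member's makes a gap of -11.0 kcal/mol before the change and of -11.2 kcal/mol after, a move of 0.2 kcal/mol. Across 461 counted pairs of 357 reactions in this class, a barrier's move has a median size of 1.0 kcal/mol, a gap's move one of 0.2 kcal/mol, and eight of ten gaps move by no more than 0.6 kcal/mol; counted over the 335 pairs whose gap is called at M06-2X/def2-TZVP: the same order at ωB97M-V/def2-TZVP in 322, the other order in none, too close to call in 13; the count takes in this pair too. With a further pair of the class in view, the gap at ωB97M-V/def2-TZVP is estimated as the gap at M06-2X/def2-TZVP, plus or minus 0.6 kcal/mol in eight cases of ten; a barrier by itself moves by 1.0 kcal/mol in the median, at least twice as far as a gap (0.2 kcal/mol); these numbers leave aside how near either level comes to the truth. With 0.2 kcal/mol, the move of this pair's gap lies within the allowance of 0.6 kcal/mol; and the order stands: the lower barrier is the fluoro member's at M06-2X/def2-TZVP and at ωB97M-V/def2-TZVP.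

How often such an estimate holds was counted on some computed cases of the class; for further cases it may hold less often.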